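The bonds to be made and broken are read from `C[N:1](O)[CH2:8][N:5]=[C:9](N)N>>C[N:1](O)[C:9](N)(N)[N:5]=[CH2:8]`: N1-C9 forms and C8-N1 breaks. The steps of one class all share one pattern of changing bonds between the same elements; in this step a carbon-nitrogen bond forms, a carbon-nitrogen bond breaks, a carbon-nitrogen single bond becomes a double bond and a carbon-nitrogen double bond becomes a single bond; the members are steps that start from one molecule, taken from a public data set and computed anew. In the steps of one class the same bonds change and the same ones share an atom; the members have at most 10 non-hydrogen atoms.

What is the reactant? It is one open-chain molecule, a guanidine. C9 is the central carbon of that group: it bears two amino groups and a double bond to N5. N5 carries the methylene carbon C8, and C8 is joined to N1. N1 bears a methyl group and a hydroxy group.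

How are the reacting atoms linked? The chain N1, C8, N5, C9 runs in that order, so N1 and C9 stand at its two ends, with C8 and N5 between them.

What happens along that chain? N1 parts from C8 and attaches to C9. In the same step C9-N5 drops to a single bond and C8-N5 rises to a double bond.

What shape do the reacting atoms take at the saddle point? N1, C8, N5 and C9 form a ring of four atoms there.

What is new in the product, an isomer of the reactant? C9 bears four single bonds to nitrogen: two amino groups, N5 and N1. C8 is a methylene end, double-bonded to N5.

Barriers from the minimum at the reactant end of the path, in electronic energy, in the gas phase, on geometries optimised at B3LYP-D3(BJ)/def2-SVP.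

From B3LYP/def2-SVP to B3LYP-D3(BJ)/def2-SVP this step's barrier goes from 59.1 kcal/mol to 57.4 kcal/mol: by -1.7 kcal/mol. Eight of ten of the 116 steps of its class computed alike show a move between -2.3 kcal/mol and 0.0 kcal/mol, with a median of -0.7 kcal/mol: this step lies inside that span. The class moves by -0.7 kcal/mol in the median, by less than its allowance; on a single step the median may help or not; for a next step computed alike expect the barrier at B3LYP-D3(BJ)/def2-SVP within 1.6 kcal/mol of its barrier at B3LYP/def2-SVP plus the class's median: in the class itself that held for eight of ten or more of the steps. If nothing is added, this step's barrier at B3LYP/def2-SVP is 1.7 kcal/mol off the one at B3LYP-D3(BJ)/def2-SVP; once the median is added the distance is 1.0 kcal/mol (the sum: 58.4 kcal/mol): within the allowance. This step is itself among the 116 steps counted.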